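Look at the drawing on the board: `C[C@H:7](c1ccccc1)[CH2:3][O:1][CH:4]=[O:6]>>C[C:7](c1ccccc1)=[CH2:3].[O:1]=[CH:4][OH:6]`. Imagine you have only these structures in front of you, with no computer at hand. The forecaster thought at once of one cyclic transition state with a ring of six atoms. As drawn, from left to right, this step is an ester pyrolysis (syn elimination of an acid from a carboxylic or carbonic ester).

What can you read off the drawing yourself? C7 carries a methyl group, a phenyl ring, H7 and C3. C3 is a methylene carbon joined to O1, and O1 belongs to the formate group, whose carbonyl oxygen is O6. Walk round the ring and you pass C3, O1, C4, O6, H7 and C7. Which bonds have to change? H7-C7 breaks, C3-O1 breaks and H7-O6 forms. Along the way C7-C3 rises to a double bond, O1-C4 rises to a double bond and C4-O6 drops to a single bond. On the right you find two molecules, the alkene and formic acid.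

How high should the climb be? The forecaster reasoned that C7 was a tertiary, benzylic carbon. The forecaster reasoned that C7 would take on partial positive character (a mistake, since in an ester pyrolysis this builds on the carbon that loses the oxygen, here C3) and partial double-bond character as H7 left. The forecaster argued that the methyl group and the phenyl ring would stabilise both. The product alkene should also enjoy conjugation with the ring. So the forecaster expected a barrier noticeably lower than that of a plain primary alkyl formate.

And how far would the bonds stretch? The forecaster pictured C3-O1 as well stretched at the saddle point. H7 should sit roughly midway between C7 and O6, with H7-O6 somewhat longer than in the product acid. What about the look of the saddle point as a whole? The forecaster judged that the emerging double bond and the polarized ring would make it central.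

Keep all of that on the board, and let us open the calculation. Start with the carbon-oxygen bond that has to go. The calculation starts you from C3-O1 at 1.44 Å at the reactant end of the path and takes you to C3-O1 at 1.96 Å at the transition state. The forecast of 2.10 Å for C3-O1 came out 0.14 Å too long, which counts as a hit.

Now follow the hydrogen on its way across. The computed path has H7-C7 at 1.10 Å at the reactant end of the path and then H7-C7 at 1.32 Å at the transition state. Turn to the bond that H7 is making. The new bond ends at H7-O6 at 0.99 Å at the product end of the path, and the transition state holds it at H7-O6 at 1.30 Å at the transition state. The forecast of 1.25 Å for H7-O6 came out 0.05 Å too short, which counts as a hit.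

What of H7 and O1, seen across the C7-C3 bond? The optimised structure has an angle H7-C7-C3-O1 of -13° at the transition state.

Lengths alone will take you only so far, so you need a second scale. By bond order is meant the Wiberg bond order in the IAO basis, by charge the IAO charge, at B3LYP-D3(BJ)/def2-SVP. The new bond stands at a bond order of 0.37 for H7-O6 at the transition state. The bond order of H7-C7 at the transition state, 0.43, and that of C3-O1, 0.41, are about the same. The other ring bonds carry a bond order of 1.30 for C7-C3 at the transition state, a bond order of 1.48 for O1-C4 and a bond order of 1.46 for C4-O6.

Charges next, one atom at a time. For the travelling hydrogen you get 0.14 e on H7 at the reactant end of the path and 0.29 e on H7 at the transition state. For the oxygen that parts from C3 you get -0.33 e on O1 at the reactant end of the path and -0.44 e on O1 at the transition state.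

Where on the way does the saddle point stand? Take the three bonds one by one. H7-O6 stands at 47% of its change in bond order, while H7-C7 stands at 55% of its change in bond order. C3-O1 stands at 56% of its change in bond order, and at the transition state, C3-O1 and H7-C7 are about equally far along. The three forming and breaking bonds have made 53% of their change in bond order on average at the transition state, with a synchronicity of 0.95 at the transition state. The path runs in one stage. The blind forecast that the transition state would be central holds: this is a central transition state.

That leaves the question of height, the one you have been waiting for. What follows is electronic energy at B3LYP-D3(BJ)/def2-TZVP on geometries from B3LYP-D3(BJ)/def2-SVP in the gas phase wherever nothing else is named, with each barrier counted from the minimum at the reactant end of the path. Across the whole step the calculation gives a 4.7 kcal/mol reaction energy in electronic energy between the minima at the two ends of the path at B3LYP-D3(BJ)/def2-TZVP//B3LYP-D3(BJ)/def2-SVP in the gas phase. What does a surrounding medium do to the climb? Going from the gas phase to the SMD (solvation model based on density) continuum model of acetonitrile at B3LYP-D3(BJ)/def2-SVP, in electronic energy, moves the barrier, counted from the reactant at its lowest located minimum, by 0.1 kcal/mol, which counts as about the same. For the other medium, going from the gas phase to the SMD (solvation model based on density) continuum model of toluene at B3LYP-D3(BJ)/def2-SVP, in electronic energy, moves the barrier, counted from the reactant at its lowest located minimum, by 0.1 kcal/mol, which counts as about the same. And how high is the climb itself, method by method? The barrier in electronic energy above the minimum at the reactant end of the path in the gas phase, always with the saddle point and the minima on both sides as optimised at B3LYP-D3(BJ)/def2-SVP, comes to 47.1 kcal/mol at B3LYP-D3(BJ)/def2-SVP, 50.4 kcal/mol at B3LYP/6-31G(d), 48.7 kcal/mol at PBE0-D3(BJ)/def2-SVP, 51.9 kcal/mol at ωB97X-D/6-311+G(d,p) and 46.9 kcal/mol at B3LYP-D3(BJ)/def2-TZVP. The blind forecast of 40.0 kcal/mol for the barrier in electronic energy above the minimum at the reactant end of the path at B3LYP-D3(BJ)/def2-TZVP//B3LYP-D3(BJ)/def2-SVP in the gas phase came out 6.9 kcal/mol too low.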